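`C1CC([C:7]2=[CH:6][C:10](=[O:2])[C:9](=[O:8])[O:5]2)C1`

I look at the drawing and start with the ring. It is a five-membered ring. A cyclobutyl group sits on C7. C7 also carries a double bond to C6, and C6 bears one hydrogen. C10 bears the carbonyl oxygen O2. C9 sits beside C10 and bears the carbonyl oxygen O8. O5 is the ring oxygen, and it links C9 back to C7. I write the step down: `C1CC([C:7]2=[CH:6][C:10](=[O:2])[C:9](=[O:8])[O:5]2)C1>>C1CC([C:7]([CH:6]=[C:10]=[O:2])=[O:5])C1.[C-:9]#[O+:8]`. The step drawn here, read from left to right, is a loss of carbon monoxide from a furan-2,3-dione to an alpha-oxoketene.

Now I read off the bonds. Two bonds break: O5-C9 and C9-C10. C9 and O8 leave as carbon monoxide, and C9-O8 rises to a triple bond. O5-C7 rises to a double bond. C10-C6 rises to a double bond. C6-C7 drops to a single bond. The two breaking bonds are the ones I will track.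

What would the structures alone suggest? The forecaster thought of C9-C10 as the weak link between two carbonyl carbons. It reasoned that O5-C9 would be firmer as an ester-type bond. The forecaster expected C9-C10 to stretch first and O5-C9 to give way afterwards. It judged that the transition state would be central. The forecaster concluded that the path would run in two stages through a single transition state. It also guessed a value for the barrier from the structures alone.

I need my terms before I need numbers. Energies are given in electronic energy at B3LYP-D3(BJ)/def2-SVP in the gas phase, unless something else is named, and a barrier is counted from the minimum at the reactant end of the path. Also, the charges are IAO charges and the bond orders are of Wiberg's kind, in the IAO basis.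

I take the path from the reactant end and watch O5-C9 and C9-C10: 2% into the stretch of the path in which the bonds change, the electronic energy at B3LYP-D3(BJ)/def2-SVP in the gas phase stands at 6.5 kcal/mol above the minimum at the reactant end of the path; O5-C9 is 1.48 Å long (bond order 0.87), C9-C10 is 1.63 Å long (0.83).

Where does the transition state lie? The transition state comes at 48% of the stretch of the path in which the bonds change. The blind forecast that the transition state would be central does not hold: judged by how far the bond changes have come, the transition state is late.

How high is that saddle? The climb comes out as a 28.3 kcal/mol barrier in electronic energy above the minimum at the reactant end of the path at B3LYP-D3(BJ)/def2-SVP in the gas phase. Beside it stands a 29.1 kcal/mol barrier in electronic energy above the minimum at the reactant end of the path at ωB97M-V/def2-TZVP//B3LYP-D3(BJ)/def2-SVP in the gas phase. On the height: the blind forecast of 31.0 kcal/mol for the barrier in electronic energy above the minimum at the reactant end of the path at B3LYP-D3(BJ)/def2-SVP in the gas phase lies 2.7 kcal/mol over the calculated value.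

Which of the two breaking bonds changes sooner? O5-C9 is half changed at 26% of the stretch of the path in which the bonds change, and C9-C10 is half changed at 43% of that stretch. At the transition state, C9-C10 is less advanced than O5-C9. As for the sequence, the blind forecast that C9-C10 would change before O5-C9 along the path does not hold: along the path O5-C9 changes before C9-C10.

Does the path run in one go or in stages? The forecast that the path would run in two stages does not hold: the path runs in one stage.

I go past the saddle and return to O5-C9 and C9-C10: 98% into the stretch of the path in which the bonds change, the electronic energy at B3LYP-D3(BJ)/def2-SVP in the gas phase stands at 23.0 kcal/mol above the minimum at the reactant end of the path; O5-C9 is 2.48 Å long (bond order 0.07), C9-C10 is 2.71 Å long (0.05). At 98% of that stretch the path is not yet at its end: the energy there lies 4.3 kcal/mol above the minimum at the product end of the path. The calculation gives a reaction energy in electronic energy between the minima at the two ends of the path at B3LYP-D3(BJ)/def2-SVP in the gas phase that comes to 18.7 kcal/mol.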